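Start with what is drawn. The nitrone `[CH2:1]=[N+:8]([O-:6])CC` has an ethyl group on N8, two hydrogens on C1 and the oxygen O6 on N8. Its partner in one reaction is `C[C:7]#[C:5]CC#N`, and in the other it is `C[C:7]#[C:5]C(F)F`. Both alkynes carry a methyl group on C7, and they differ only in the group on C5: cyanomethyl in the first, difluoromethyl in the second. The varied group therefore stands directly on an atom that gains a bond.

Which bonds are at stake? The cyanomethyl reaction is drawn as `CC[N+:8](=[CH2:1])[O-:6].C[C:7]#[C:5]CC#N>>CC[N:8]1[CH2:1][C:5](CC#N)=[C:7](C)[O:6]1`, and the difluoromethyl reaction as `CC[N+:8](=[CH2:1])[O-:6].C[C:7]#[C:5]C(F)F>>CC[N:8]1[CH2:1][C:5](C(F)F)=[C:7](C)[O:6]1`. Two bonds form, C1-C5 and O6-C7, while C1-N8 drops to a single bond and C5-C7 drops from a triple to a double bond. Each product holds a ring of five atoms, with the varied group still on C5 and the methyl group still on C7.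

What should the varied group do? The forecaster reasoned that the barrier would depend mainly on how well the nitrone could donate into the alkyne. It thought that the cyano group would reach C5 only through a saturated carbon. The forecaster expected the two fluorines to draw electron density out of the triple bond much more strongly. It concluded that the difluoromethyl member would have the lower barrier, and it guessed a size for the gap.

Here the level is ωB97M-V/def2-TZVP//B3LYP-D3(BJ)/def2-SVP in the gas phase, energies are told in electronic energy and a barrier is measured from the complex of the two partners, save where something else is named. The blind forecast that the difluoromethyl member would have the lower barrier holds: the barrier in electronic energy above the complex of the two partners at ωB97M-V/def2-TZVP//B3LYP-D3(BJ)/def2-SVP in the gas phase for the cyanomethyl member, 20.3 kcal/mol, is higher than that for the difluoromethyl member, 16.4 kcal/mol. On the gap between the members, the blind forecast of 1.5 kcal/mol for the gap by which the difluoromethyl member would lie below the other, both barriers taken in electronic energy above the complex of the two partners at ωB97M-V/def2-TZVP//B3LYP-D3(BJ)/def2-SVP in the gas phase, came out 2.4 kcal/mol too small.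

What separates the two members in the calculation? The barrier in electronic energy above the complex of the two partners at ωB97M-V/def2-TZVP//B3LYP-D3(BJ)/def2-SVP in the gas phase of the difluoromethyl member lies 3.9 kcal/mol below that of the cyanomethyl member.

Where does each transition state stand on its path? The charges are IAO charges and the bond orders are of Wiberg's kind, in the IAO basis, at B3LYP-D3(BJ)/def2-SVP, and the transition state is early in both members.

The group sits on C5, and the next bonds to ask about are C1-C5 and its partner O6-C7. At the transition state of the difluoromethyl member, C1-C5 and O6-C7 are about equally far along. Several further features can be set side by side across the pair: the two members are about the same in the mean share of their change in bond order that the two forming bonds have made, the charge on C1, the charge on O6 and the synchronicity, all at the transition state.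

What of the two carbons of the triple bond? C5 is the atom that bears the varied group. The charge on C5 at the transition state of the cyanomethyl member, -0.13 e, is more positive than that at the transition state of the difluoromethyl member, -0.17 e. Its neighbour C7 bears the methyl group in both members. The charge on C7 at the transition state of the difluoromethyl member, 0.07 e, is more positive than that at the transition state of the cyanomethyl member, 0.04 e.

Where does the step end? The reaction energy in electronic energy between the minima at the two ends of the path at ωB97M-V/def2-TZVP//B3LYP-D3(BJ)/def2-SVP in the gas phase for the cyanomethyl member, -44.2 kcal/mol, is higher than that for the difluoromethyl member, -47.2 kcal/mol.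

One question remains: what do the barriers look like at the level used for the geometries? Set beside each other stand a barrier of 18.0 kcal/mol in electronic energy above the complex of the two partners at B3LYP-D3(BJ)/def2-SVP in the gas phase for the cyanomethyl member and a barrier of 14.7 kcal/mol in electronic energy above the complex of the two partners at B3LYP-D3(BJ)/def2-SVP in the gas phase for the difluoromethyl member.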